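`C[C:5]1=[N+:2]([O-:1])CCC1.c1cc([C:4]#[CH:3])co1`

C5 is a ring carbon of a five-membered ring and carries a methyl group. Its neighbour N2 stands in the same ring, bears a formal positive charge and holds O1, which bears a formal negative charge. In the other molecule, the terminal carbon C3 carries a hydrogen, and the internal carbon C4 carries a furyl group. The reaction as drawn is `C[C:5]1=[N+:2]([O-:1])CCC1.c1cc([C:4]#[CH:3])co1>>C[C@@:5]12CCC[N:2]1[O:1][C:4](c1ccoc1)=[CH:3]2`. The step drawn here, read from left to right, is a 1,3-dipolar cycloaddition of a nitrone to an alkyne. Two bonds form, C5-C3 and O1-C4. C5-N2 drops to a single bond, and C3-C4 drops to a double bond. At the transition state the reacting atoms form a ring of five atoms.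

The forecaster expected the alkyne to be a poorer partner than an activated alkene. The forecaster reasoned that a quaternary centre forming at C5 should add to the barrier. The forecaster thought that the locked ring of the nitrone and the furyl conjugation of the alkyne should work the other way. The forecaster expected the product to lie below the reactants, with two pi bonds traded for two sigma bonds. The loss of the triple bond should deepen that descent. The closing of the fused bicyclic system and some lost furyl conjugation should give part of it back, though the forecaster was mistaken about the furyl group, which stays conjugated with the C3-C4 double bond in the product.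

The height of one saddle point can be quoted in several ways. Unless something else is named, barriers are counted from the separated molecules and given in electronic energy, in the gas phase, at ωB97M-V/def2-TZVP//B3LYP-D3(BJ)/def2-SVP. On that footing the calculation gives a barrier of 12.5 kcal/mol at ωB97M-V/def2-TZVP//B3LYP-D3(BJ)/def2-SVP in the gas phase, in electronic energy, above the separated molecules. The blind forecast of 14.0 kcal/mol for the barrier in electronic energy above the separated molecules at ωB97M-V/def2-TZVP//B3LYP-D3(BJ)/def2-SVP in the gas phase proved 1.5 kcal/mol too high, which counts as a hit.

Zero-point energy is the vibrational energy that a molecule keeps even in its lowest vibrational state. With it the saddle point shows a barrier of 13.5 kcal/mol at ωB97M-V/def2-TZVP//B3LYP-D3(BJ)/def2-SVP in the gas phase, in electronic energy with zero-point energy, above the separated molecules. Enthalpy comes next, with a barrier of 13.0 kcal/mol at ωB97M-V/def2-TZVP//B3LYP-D3(BJ)/def2-SVP in the gas phase, in enthalpy, above the separated molecules. At B3LYP-D3(BJ)/def2-SVP in the gas phase, enthalpy in place of electronic energy moves the barrier, counted from the separated molecules, by 0.5 kcal/mol: the two values count as about the same. Free energy yields a barrier of 26.6 kcal/mol at ωB97M-V/def2-TZVP//B3LYP-D3(BJ)/def2-SVP in the gas phase, in free energy (harmonic, 1 atm), above the separated molecules. At B3LYP-D3(BJ)/def2-SVP in the gas phase, free energy (harmonic, 1 atm) in place of electronic energy raises the barrier, counted from the separated molecules, by 14.1 kcal/mol. The low modes, treated after Grimme, give a barrier of 27.3 kcal/mol at ωB97M-V/def2-TZVP//B3LYP-D3(BJ)/def2-SVP in the gas phase, in free energy (low modes after Grimme, 1 atm), above the separated molecules. The other standard state then gives a barrier of 25.4 kcal/mol at ωB97M-V/def2-TZVP//B3LYP-D3(BJ)/def2-SVP in the gas phase, in free energy (low modes after Grimme, 1 M), above the separated molecules. Its harmonic counterpart stands at a barrier of 24.7 kcal/mol at ωB97M-V/def2-TZVP//B3LYP-D3(BJ)/def2-SVP in the gas phase, in free energy (harmonic, 1 M), above the separated molecules.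

The count can also start from the complex that the two molecules form at the reactant end of the path. From that minimum the calculation finds a barrier of 20.8 kcal/mol at ωB97M-V/def2-TZVP//B3LYP-D3(BJ)/def2-SVP in the gas phase, in electronic energy, above the complex of the two partners. The same starting point yields a barrier of 22.8 kcal/mol at ωB97M-V/def2-TZVP//B3LYP-D3(BJ)/def2-SVP in the gas phase, in free energy (low modes after Grimme, 1 atm), above the complex of the two partners. Counted from the complex of the two partners the barrier in electronic energy at B3LYP-D3(BJ)/def2-SVP in the gas phase is 10.4 kcal/mol higher than counted from the separated molecules. Keep basis-set superposition in mind: with a double-zeta basis, partners that sit close use each other's basis functions, so the complex and the saddle point both come out a few kcal/mol too low relative to the separated molecules.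

The path then runs on to the product. The step has a reaction energy of -40.4 kcal/mol at ωB97M-V/def2-TZVP//B3LYP-D3(BJ)/def2-SVP in the gas phase, in electronic energy, between the minima at the two ends of the path. The geometry method alone gives a reaction energy of -36.4 kcal/mol at B3LYP-D3(BJ)/def2-SVP in the gas phase, in electronic energy, between the minima at the two ends of the path. The two sides show a reaction energy of -48.6 kcal/mol at ωB97M-V/def2-TZVP//B3LYP-D3(BJ)/def2-SVP in the gas phase, in electronic energy, between the separate, relaxed molecules of the two sides. The blind forecast of -36.0 kcal/mol for the reaction energy in electronic energy between the separate, relaxed molecules of the two sides at ωB97M-V/def2-TZVP//B3LYP-D3(BJ)/def2-SVP in the gas phase proved 12.6 kcal/mol too high.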